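`O=[C:1]=[CH:5]Cl.C1CO[CH:4]=[CH:3]C1`

Bonds to track, by label: C5-C3, C1-C4, C5-C1 and C4-C3, all in `O=[C:1]=[CH:5]Cl.C1CO[CH:4]=[CH:3]C1>>O=[C:1]1[C@H:5](Cl)[C@H:3]2CCCO[C@@H:4]12`. As drawn, from left to right, this step is a [2+2] cycloaddition of a ketene with an alkene to a cyclobutanone. On the left stand two molecules. One is the ketene: C1 carries a double bond to oxygen and a double bond to C5, and C5 carries one chlorine and one hydrogen. The other is a six-membered ring holding one oxygen, three methylene groups and the double bond C4-C3. C4 is bonded to the ring oxygen and carries one hydrogen; C3 is bonded to a methylene group and carries one hydrogen. On the right stands one bicyclic molecule: a four-membered ring of C1, C5, C3 and C4 shares the C4-C3 edge with a six-membered ring of C3, C4, the oxygen and the three methylene groups. New on the product side are C5-C3 and C1-C4. No bond is lost outright: C5-C1 drops to a single bond, and C4-C3 drops to a single bond. The product drawing fixes a configuration at C5, C3 and C4, three stereocentres; C1, the carbonyl carbon of the four-membered ring, has none. One set of geometries, optimised at B3LYP-D3(BJ)/def2-SVP, serves both levels; a reaction energy is the difference between the separate, relaxed molecules of the two sides; the energies are electronic, in the gas phase. This step's reaction energy reads -27.1 kcal/mol at B3LYP-D3(BJ)/def2-SVP and -21.0 kcal/mol at B3LYP-D3(BJ)/def2-TZVP, a shift of +6.1 kcal/mol. Over 85 counted steps of this class, the same change of level shifts the reaction energy by +6.3 kcal/mol in the median, by +5.6 kcal/mol to +7.1 kcal/mol in eight of ten; this step, one of those counted, lies inside that span. Given a further step of the class, add 6.3 kcal/mol to its reaction energy at B3LYP-D3(BJ)/def2-SVP to estimate the one at B3LYP-D3(BJ)/def2-TZVP; 0.8 kcal/mol is the margin (how far that span reaches from its median); that margin is on the change of level alone. Applied to this step, the rule turns -27.1 kcal/mol into -20.8 kcal/mol (plus 6.3 kcal/mol), against -21.0 kcal/mol at B3LYP-D3(BJ)/def2-TZVP, 0.2 kcal/mol away, inside the margin. This step's reaction energy is better taken from ωB97M-V/def2-TZVP, which on the same geometries gives -28.1 kcal/mol.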